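The bonds to be made and broken can be read from the drawn step `[H]/N=[C:9](\C)[N:1](O)/[C:3](N)=[N:4]/[H]>>[H]/N=[C:9](\C)[NH:4]/[C:3](N)=[N:1]/O`: C9-N4 is made and N1-C9 is broken. The steps classed with this one are steps that start from one molecule, taken from two public data sets and computed anew; they share one pattern of bonds with it: a carbon-nitrogen bond forms, a carbon-nitrogen bond breaks, a carbon-nitrogen single bond becomes a double bond and a carbon-nitrogen double bond becomes a single bond. For the class it counts which bonds change and which of them share an atom, nothing else in the molecule; no member has more than 9 non-hydrogen atoms. The reactant is an open chain with no formal charge on any atom and four nitrogen atoms in all. N1 stands at its centre and carries three substituents: a hydroxyl group, C3 and C9. C9 bears a methyl group and a doubly bonded imino nitrogen with one hydrogen. C3 bears an amino group and is doubly bonded to N4, which stands at the end of its arm with one hydrogen. C3 and C9 are linked through N1 and by no other path. The new bond joins N4 to C9, and C9 passes with its methyl and imino groups from N1 to N4. N1-C3 rises to a double bond, and C3-N4 drops to a single bond. At the saddle point N1, C3, N4 and C9 form a ring of four atoms. The product is an open-chain isomer of the reactant: N4 now bridges C3 and C9 and bears one hydrogen, and N1 is a terminal nitrogen that bears the hydroxyl group and is doubly bonded to C3. Counted from the minimum at the reactant end of the path: electronic energies, gas phase, geometries from B3LYP-D3(BJ)/def2-SVP throughout. -2.2 kcal/mol: by so much this step's barrier moves from M06-2X/def2-TZVP, 53.1 kcal/mol, to ωB97M-V/def2-TZVP, 50.9 kcal/mol. Eight of ten of the 83 steps of its class computed alike show a move between -2.7 kcal/mol and -1.2 kcal/mol, with a median of -1.7 kcal/mol: this step lies inside that span. Add the class's median to a barrier at M06-2X/def2-TZVP: in eight of ten or more of these steps the sum lay within 1.0 kcal/mol of the barrier at ωB97M-V/def2-TZVP; on a next step of the class allow for as much. If nothing is added, this step's barrier at M06-2X/def2-TZVP is 2.2 kcal/mol off the one at ωB97M-V/def2-TZVP; once the median is added the distance is 0.5 kcal/mol (the sum: 51.4 kcal/mol): within the allowance. This step is one of the 83 steps counted.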